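A butanoyl group and a methyl group sit on the two alkene carbons of a six-membered carbocycle in the reactant of `CCC[C:8](=[O:7])[C:3]1=[C:9]([CH3:6])CCCC1>>CCC/[C:8]([OH:7])=[C:3]1\CCCC[C:9]1=[CH2:6]`. The step drawn here, read from left to right, is a [1,5] sigmatropic shift of hydrogen from a methyl group, cis to the carbonyl group, to the oxygen of an enone or enal, giving a dienol. The ketone carbon C8 bears O7 and a propyl chain and is bonded to the ring carbon C3. The ring's double bond runs from C3 to C9, and C9 bears the methyl carbon C6, which carries the migrating hydrogen H6. The atoms C6, C9, C3, C8 and O7 form an open chain, and H6 stands at its carbon end. Across that chain H6-C6 breaks and H6-O7 forms. In the same step C9-C3 drops to a single bond and C8-O7 drops to a single bond, and C6-C9 rises to a double bond and C3-C8 rises to a double bond. The product `[CH2:6]=[C:9]1CCCC/[C:3]1=[C:8](/[OH:7])CCC` is the dienol with a hydroxyl group on C8 and a methylene end on C9, and both of its carbon-carbon double bonds stand outside the ring, at C3 and at C9. Both barriers are electronic energies in the gas phase, counted from the reactant at its lowest located minimum, on geometries from B3LYP-D3(BJ)/def2-SVP. Between B3LYP/def2-SVP and B3LYP-D3(BJ)/def2-SVP this step's barrier moves by -0.3 kcal/mol: from 31.5 kcal/mol to 31.2 kcal/mol. Computed alike, 225 steps of its class show a median move of -0.3 kcal/mol; eight of ten of those steps lie between -0.6 kcal/mol and +0.2 kcal/mol: this step lies inside that span. A small median move, -0.3 kcal/mol: the allowance is what to mind; for a next step computed alike, put the B3LYP-D3(BJ)/def2-SVP barrier at the B3LYP/def2-SVP barrier plus the class's median, allowance 0.5 kcal/mol: the sum lay that near in eight of ten or more of the steps counted. By themselves this step's two barriers differ by 0.3 kcal/mol; counting the median in, the sum is 31.2 kcal/mol, the distance 0.0 kcal/mol: within the allowance. The 225 steps counted include this step.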